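Question: for the chain of two computed steps that begins with `C[C:7]1([CH:9]=O)C[NH:8][CH:5]1O`, which bonds change in each step, what does each saddle point show, and where do the energies lie?

Answer. In step 1 N8-C9 forms and C7-C9 and N8-C5 break. What that leaves behind is an open chain, and the drawing of the reactant tells how. The starting molecule is a four-membered ring made of three carbons and one nitrogen. With labels it is `C[C:7]1([CH:9]=O)C[NH:8][CH:5]1O`. C7 is the ring carbon that bears two carbon substituents: a methyl group and the formyl group, whose carbon is C9. C5 is the ring carbon with the hydroxyl group, and it is bonded to C7 and to the ring nitrogen N8. An unlabelled methylene group joins N8 to C7 on the other side of the ring.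

N8-C5 is a ring bond; it breaks, and the ring opens. C7-C9 holds the formyl group on the ring carbon; it breaks. N8-C9 forms and puts the formyl group on nitrogen. C7 and C5 each give up one partner, and C7-C5 rises to a double bond.

The product of this step is `C/C(=C\O)CNC=O`, with labels `C/[C:7](C[NH:8][CH:9]=O)=[CH:5]\O`. It is one molecule, an isomer of the reactant, and it is an open chain. N8 is the nitrogen of a formamide group, bonded to C9 on one side and to the methylene group on the other. The methylene group is bonded to C7. C7 bears its methyl group and shares a double bond with C5, and C5 bears the hydroxyl group, which makes this part of the chain an enol.

What does the saddle point between these two pictures show? The reacting atoms C7, C9, N8 and C5 form a ring of four atoms there. The optimised geometry has 1.71 Å for C7-C9 and 2.06 Å for N8-C5 and 1.67 Å for N8-C9 at the saddle point of step 1. A word on the measures that come next: charges are IAO charges and bond orders are Wiberg bond orders in the IAO basis, at B3LYP-D3(BJ)/def2-SVP on the data set's geometries. The two breaking bonds show a C7-C9 bond order of 0.70 at the saddle point of step 1 and an N8-C5 bond order of 0.47. The forming bond shows an N8-C9 bond order of 0.68, and the fourth side of the ring of reacting atoms shows a C7-C5 bond order of 1.08. On the nitrogen and the formyl carbon the calculation places a charge of -0.38 e on N8 and a charge of 0.25 e on C9.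

Our convention, and no finding, settles which of several like atoms carries a label into the next step; apart from that an atom keeps its label through the whole chain.

In step 2 C9-C5 and N8-C7 form and N8-C9 breaks. The reactant of this step is the open chain just described, with C9 on N8. N8-C9 breaks, and the formyl group leaves nitrogen. C9-C5 forms and sets the formyl group on the carbon that bears the hydroxyl group. N8 and C7 are each bonded to the methylene group. N8-C7 forms and closes a ring that holds the methylene carbon as well. C7 and C5 each take on one partner, and C7-C5 drops to a single bond.

The product of this step is `C[C@]1([C@@H](O)C=O)CN1`, with labels `C[C@:7]1([C@@H:5](O)[CH:9]=O)C[NH:8]1`. It holds a three-membered ring of two carbons and one nitrogen. The ring atoms are C7, N8 and the methylene carbon. C7 bears the methyl group and, outside the ring, C5. C5 bears the hydroxyl group and the formyl group with C9. C7 and C5 are both drawn as stereocentres.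

And the saddle point of this step? Here too the reacting atoms, C9, C5, C7 and N8, form a ring of four atoms. Its geometry has 1.76 Å for C9-C5 and 1.84 Å for N8-C7 and 1.59 Å for N8-C9 at the saddle point of step 2. The two forming bonds show a C9-C5 bond order of 0.65 and an N8-C7 bond order of 0.48. The breaking bond shows an N8-C9 bond order of 0.76, and the fourth side of the ring of reacting atoms shows a C7-C5 bond order of 1.14. Nitrogen and the formyl carbon carry a charge of -0.33 e on N8 and a charge of 0.25 e on C9.

From the first structure to the last, by the labels: C9-C5 and N8-C7 are there at the end and were not at the start; C7-C9 and N8-C5 were there at the start and are not at the end; N8-C9 forms and breaks again on the way.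

Now the energies. How high do the two saddle points stand?

All energies here are electronic energies, without zero-point or thermal corrections, at B3LYP-D3/TZVP in the gas phase; a barrier counts from the molecule before its step, optimised on its own. From the RGD1 data set come the energies, at B3LYP-D3/TZVP; from us the bond orders and charges, at B3LYP-D3(BJ)/def2-SVP on its geometries; the set tied each saddle point to its reaction by a trained classifier and reports no path followed from any of them at a DFT level. The data set lists step 1 in the opposite direction: there the side told here as the reactant is listed as the product, and the barrier told here is counted from the data set's own energies of the saddle point and of that side. This chain is our joining of separate entries of the data set: one entry's product is the next entry's reactant, and its energies in the two entries agree within 0.05 kcal/mol. Whether a molecule would take this road is not something that the numbers say. Step by step, in kcal/mol from the starting molecule, a minus sign for below: barrier 58.0, saddle point 58.0, product -24.3; barrier 74.5, saddle point 50.2, product 4.4.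

On the barriers: judged by electronic energy, step 2 is the slowest step of this chain: its barrier, 74.5 kcal/mol, is the largest, and it is also the largest rise to any later saddle point. The slowest step of this chain is not its highest point: step 2 has the largest barrier, and the highest point is the saddle point of step 1. For the second step: step 2's barrier, 74.5 kcal/mol, is counted from the product of step 1, which lies 24.3 kcal/mol below the starting molecule: so the saddle point of step 2 lies 50.2 kcal/mol above the starting molecule. Of the last structure: the end of this chain lies 4.4 kcal/mol above the starting molecule. And the top: the saddle point of step 1, 58.0 kcal/mol above the starting molecule, is the highest point of this chain.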